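In `COC(=O)[C:6]#[N+:9][S-:8].C[C:1](C)=[CH:7]CC#N>>COC(=O)[C:6]1=[N:9][S:8][C:1](C)(C)[C@H:7]1CC#N`, a methyl ester group sits on C6 of the nitrile sulfide, two methyl groups sit on C1 of the alkene, and a hydrogen and a cyanomethyl group sit on C7. As drawn, from left to right, this step is a 1,3-dipolar cycloaddition of a nitrile sulfide to an alkene. In the nitrile sulfide, carbon C6, nitrogen N9 and sulfur S8 form a chain, with C6-N9 drawn as a triple bond, a formal positive charge on N9 and a formal negative charge on S8. The alkene holds its double bond between C1 and C7. On the product side stands one neutral molecule, built around a five-membered ring of C6, N9, S8, C1 and C7. Two bonds are new: C6-C7 forms between the carbon bearing the ester group and the carbon bearing the cyanomethyl group, and S8-C1 forms between sulfur and the carbon bearing the two methyl groups. No bond is severed as drawn. C6-N9, a triple bond on the reactant side, is a double bond in the ring, and C7-C1 drops to a single bond. The formal charges on N9 and S8 are gone. C7 becomes a stereocentre, drawn with one configuration, whereas C1, with its two identical methyl groups, is no stereocentre. Both reaction energies are differences between the separate, relaxed molecules of the two sides, product side less reactant side; energies, geometries and harmonic frequencies alike come from B3LYP-D3(BJ)/def2-SVP, gas phase; in this class two molecules become one; 298.15 K, every species an ideal gas at 1 atm. The electronic reaction energy of this step, -49.1 kcal/mol, becomes -29.7 kcal/mol in free energy: the correction amounts to +19.4 kcal/mol. +16.9 kcal/mol is the entropy term by itself: two freely moving molecules have become one, which trades translation and rotation for vibration; the remaining +2.5 kcal/mol of the correction comes from zero-point energy and thermal enthalpy. Taking every class together, over 22,021 computed steps in which two molecules become one, none larger than 28 non-hydrogen atoms, the median of the corrections is +18.1 kcal/mol and four in five fall between +16.1 kcal/mol and +19.7 kcal/mol; for a similar step of a class not counted here: add 18.1 kcal/mol to its electronic reaction energy; margin 2.0 kcal/mol. That margin comes from the classes counted, most of them cycloadditions, and does not hold for every class: many steps that join two molecules add only about 15 kcal/mol. For the 792 steps counted in this class alone the correction has a median of +17.5 kcal/mol and spans +16.2 kcal/mol to +18.8 kcal/mol in four cases of five; this step's own correction lies over that range. The class's rule gives a further step's reaction energy in free energy as its electronic reaction energy plus 17.5 kcal/mol, give or take 1.3 kcal/mol, that range's farthest reach from its median; both margins are on the correction between the two kinds of energy, neither on the level's own error. For this step the count of molecules alone leads to -31.0 kcal/mol, the calculation to -29.7 kcal/mol: a gap of 1.3 kcal/mol, inside the count's margin of 2.0 kcal/mol. With the class's median instead, -49.1 kcal/mol plus 17.5 kcal/mol makes -31.6 kcal/mol, 1.9 kcal/mol away from the computed -29.7 kcal/mol, outside the class's margin of 1.3 kcal/mol; here the coarser rule comes nearer. This step's electronic reaction energy is better taken from ωB97M-V/def2-TZVP, which on the same geometries gives -57.4 kcal/mol.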